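Read the two partners as drawn, `CC[C:4]#[N+:8][CH2-:3]` and `CCC(=O)[C:7](C)=[CH2:9]`. In the molecule with the nitrogen, C4 carries an ethyl group and C3 is a bare methylene end, with N8 between them. In the ketone, C7 carries a methyl group and the propanoyl group, and C9, its partner in the double bond, carries only hydrogens. Each molecule thus brings one substituted end and one unsubstituted end.

Two bonds form, and there are two ways to pair those ends. On the substituted carbon at substituted carbon path, C4 bonds to C7 and C3 bonds to C9, and the product is `CCC(=O)[C@:7]1(C)[CH2:9][CH2:3][N:8]=[C:4]1CC`. On the substituted carbon at unsubstituted carbon path, C4 bonds to C9 and C3 bonds to C7, and the product is `CCC(=O)[C@@:7]1(C)[CH2:3][N:8]=[C:4](CC)[CH2:9]1`. Each product holds a five-membered ring with one nitrogen in it. On both paths C7-C9 drops to a single bond and C4-N8 drops from a triple to a double bond.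

The forecaster reasoned that the empty orbital of the alkene would be largest at C9. It reasoned that C4 would hold the larger share of the filled orbital of the other partner. It thought that matching these two ends should put C4 on C9. The forecaster argued that a bond from C4 to C7 would join two branched carbons; it thought that the slim methylene C3 would reach C7 with less trouble. From the structures one would expect both lines of thought to point the same way. The forecaster expected that the substituted carbon at unsubstituted carbon path would have the lower barrier, and it guessed a definite size for that gap.

What follows is electronic energy at ωB97M-V/def2-TZVP on geometries from B3LYP-D3(BJ)/def2-SVP in the gas phase, with each barrier counted from the separated molecules, wherever nothing else is named. The blind forecast that the substituted carbon at unsubstituted carbon path would have the lower barrier does not hold: the barrier in electronic energy above the separated molecules at ωB97M-V/def2-TZVP//B3LYP-D3(BJ)/def2-SVP in the gas phase on the substituted carbon at unsubstituted carbon path, 0.8 kcal/mol, is higher than that on the substituted carbon at substituted carbon path, -0.3 kcal/mol. On the size of the gap between the paths, the blind forecast of 3.0 kcal/mol for the gap by which the substituted carbon at unsubstituted carbon path would lie below the other, both barriers taken in electronic energy above the separated molecules at ωB97M-V/def2-TZVP//B3LYP-D3(BJ)/def2-SVP in the gas phase, came out 4.1 kcal/mol too large.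

Now to the saddle points, both with the carbonyl group on C7 in the s-trans shape. The question at each one is the length of its two forming bonds. C3-C9 at the transition state of the substituted carbon at substituted carbon path, 2.49 Å, is shorter than C4-C7, 2.53 Å. Turning to the other pairing, C4-C9 at the transition state of the substituted carbon at unsubstituted carbon path, 2.35 Å, is shorter than C3-C7, 2.71 Å.

For a view of how far the bonding has come, the bond orders are of Wiberg's kind, in the IAO basis, at B3LYP-D3(BJ)/def2-SVP. The transition state is early in both paths. The two paths are about the same in the mean share of their change in bond order that the two forming bonds have made and the synchronicity, all at the transition state.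

Next, the two barriers side by side. The substituted carbon at substituted carbon path is favoured over the substituted carbon at unsubstituted carbon path, of the paths computed: the barrier in electronic energy above the separated molecules at ωB97M-V/def2-TZVP//B3LYP-D3(BJ)/def2-SVP in the gas phase of the substituted carbon at unsubstituted carbon path lies 1.1 kcal/mol above that of the substituted carbon at substituted carbon path.

The two products come next. The reaction energy in electronic energy between the separate, relaxed molecules of the two sides at ωB97M-V/def2-TZVP//B3LYP-D3(BJ)/def2-SVP in the gas phase on the substituted carbon at substituted carbon path, -76.0 kcal/mol, and that on the substituted carbon at unsubstituted carbon path, -75.8 kcal/mol, are about the same.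

One more look at the two barriers closes the comparison: the barrier in electronic energy above the separated molecules at B3LYP-D3(BJ)/def2-SVP in the gas phase on the substituted carbon at substituted carbon path, -4.1 kcal/mol, is lower than that on the substituted carbon at unsubstituted carbon path, -2.9 kcal/mol.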